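`C/[CH:4]=[C:3](\O)[C@@H:7](C)[OH:2]`

The ring in which the bonds change is that of the reacting atoms O2, C4, C3 and C7, four atoms at the saddle point of `C/[CH:4]=[C:3](\O)[C@@H:7](C)[OH:2]>>C[C@H:4]([OH:2])/[C:3](O)=[CH:7]/C`. A carbon-oxygen bond forms, a carbon-oxygen bond breaks, a carbon-carbon single bond becomes a double bond and a carbon-carbon double bond becomes a single bond: this pattern the step shares with the other members of its class, steps that start from one molecule, all from two public data sets, all recomputed at one level. Of a structure only the changing bonds, and which of them have an atom in common, decide on membership; 10 non-hydrogen atoms is the largest member's size. The reactant is an open chain of five carbons, and it is an enol: C3 carries a hydroxyl group and stands in a double bond to C4. C4 bears one hydrogen and a methyl group. On the other side of C3 lies C7, a stereocentre with one hydrogen, a methyl group and a further hydroxyl group, whose oxygen is O2. O2 and C4 are not bonded in the reactant; the path between them runs through C7 and C3. In the step, C4-O2 forms, C7-O2 breaks, C3-C4 drops to a single bond and C7-C3 rises to a double bond. The product is again an enol, its double bond now C7-C3, with C7 bearing one hydrogen and a methyl group; C4 has become the stereocentre, with one hydrogen, a methyl group and the hydroxyl group of O2. In this class one molecule passes through the saddle point; its barriers here are measured from the minimum at the reactant end of the path, at B3LYP-D3(BJ)/def2-SVP, gas phase, on that level's own geometries and harmonic frequencies. Vibrations keep half a quantum each even at absolute zero: the zero-point energy; its change on the way to the saddle point goes into the barrier. A correction of -3.7 kcal/mol leads from this step's barrier of 73.7 kcal/mol in electronic energy to 70.0 kcal/mol with zero-point energy. -2.5 kcal/mol is the median correction over 284 of the class's steps, and -3.2 kcal/mol to -1.6 kcal/mol holds four in five of them; the step told here lies under that range. A margin of 0.9 kcal/mol around the electronic barrier less 2.5 kcal/mol took in at least four in five of these steps: keep it for a further step. Here: 71.2 kcal/mol with the median correction, 70.0 kcal/mol by the calculation: 1.2 kcal/mol apart, outside the margin.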